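The two partners are `C[C:7]#[N+:1][CH2-:5]` and `COC[C:2]#[CH:3]`. In `[CH2-:5][N+:1]#[C:7]C` the chain runs C7, N1, C5: C7 bears a methyl group, N1 carries the formal positive charge, and C5 is a methylene end with the formal negative charge. In `[CH:3]#[C:2]COC` the atoms C2 and C3 are joined by a triple bond; C2 bears the methoxymethyl group and C3 bears a hydrogen.

Which bonds can form? Each end of the chain can bond to either end of the triple bond, and there are two ways to pair them. On the path named substituted carbon at substituted carbon, `C[C:7]#[N+:1][CH2-:5].COC[C:2]#[CH:3]>>COC[C:2]1=[CH:3][CH2:5][N:1]=[C:7]1C`, C7-C2 forms and C5-C3 forms. Its product side is `COCC1=CCN=C1C`, where the methyl group and the methoxymethyl group stand on neighbouring ring atoms. The path named substituted carbon at unsubstituted carbon, `C[C:7]#[N+:1][CH2-:5].COC[C:2]#[CH:3]>>COC[C:2]1=[CH:3][C:7](C)=[N:1][CH2:5]1`, pairs the atoms the other way: C7-C3 forms and C5-C2 forms. Its product side is `COC[C:2]1=[CH:3][C:7](C)=[N:1][CH2:5]1`, where C3 lies between the carbon bearing the methyl group and the carbon bearing the methoxymethyl group. Each product holds a five-membered ring.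

Which pairing should come with the lower barrier? From the structures the forecaster took C5 to be the most nucleophilic site, with C7 the weaker end, which is probably mistaken: in a simple nitrile ylide like this one the more nucleophilic end is usually the nitrile carbon, C7. The forecaster reasoned that the empty orbital of the triple bond would be larger on the terminal carbon C3, and that C5 should seek that carbon. The forecaster argued that joining C5 to C2 would be a mismatch of orbitals, and that it would set C5 against the ether arm. The forecaster judged that the two neighbouring groups of the other pairing would be small enough to tolerate. The forecaster expected that the substituted carbon at substituted carbon path would have the lower barrier.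

The level is ωB97M-V/def2-TZVP//B3LYP-D3(BJ)/def2-SVP in the gas phase, the energies are given in electronic energy and a barrier is counted from the separated molecules, unless something else is named. The blind forecast that the substituted carbon at substituted carbon path would have the lower barrier does not hold: the barrier in electronic energy above the separated molecules at ωB97M-V/def2-TZVP//B3LYP-D3(BJ)/def2-SVP in the gas phase on the substituted carbon at unsubstituted carbon path, 6.6 kcal/mol, and that on the substituted carbon at substituted carbon path, 5.9 kcal/mol, are about the same.

How far have the new bonds come at each saddle point? Bond orders are Wiberg bond orders in the IAO basis and charges are IAO charges, at B3LYP-D3(BJ)/def2-SVP. The optimised structure has lengths of 2.48 Å for C7-C2 and 2.47 Å for C5-C3 at the transition state of the substituted carbon at substituted carbon path. At the transition state of the substituted carbon at substituted carbon path, C5-C3 and C7-C2 are about equally far along. On the rival path, C7-C3 at the transition state of the substituted carbon at unsubstituted carbon path, 2.43 Å, is shorter than C5-C2, 2.58 Å. In terms of progress, C7-C3 and C5-C2 are about equally far along at the transition state of the substituted carbon at unsubstituted carbon path. And where do these structures lie along the way from reactants to products? The transition state is early in both paths.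

What separates the two barriers? The barrier in electronic energy above the separated molecules at ωB97M-V/def2-TZVP//B3LYP-D3(BJ)/def2-SVP in the gas phase of the substituted carbon at substituted carbon path and that of the substituted carbon at unsubstituted carbon path lie 0.7 kcal/mol apart, which counts as about the same. The substituted carbon at substituted carbon path and the substituted carbon at unsubstituted carbon path lie too close to name a winner.

Do the products set the paths apart? The reaction energy in electronic energy between the separate, relaxed molecules of the two sides at ωB97M-V/def2-TZVP//B3LYP-D3(BJ)/def2-SVP in the gas phase on the substituted carbon at unsubstituted carbon path, -98.3 kcal/mol, and that on the substituted carbon at substituted carbon path, -98.5 kcal/mol, are about the same.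

What differs at the two ends of the chain? At the carbon with the methyl group, the charge on C7 at the transition state of the substituted carbon at substituted carbon path, 0.03 e, is more negative than that at the transition state of the substituted carbon at unsubstituted carbon path, 0.06 e. At the methylene end, the charge on C5 at the transition state of the substituted carbon at substituted carbon path, -0.24 e, is more positive than that at the transition state of the substituted carbon at unsubstituted carbon path, -0.27 e.

How do the barriers look on the geometry's own footing? The barrier in electronic energy above the separated molecules at B3LYP-D3(BJ)/def2-SVP in the gas phase on the substituted carbon at unsubstituted carbon path, 3.9 kcal/mol, and that on the substituted carbon at substituted carbon path, 3.4 kcal/mol, are about the same.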